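`COC(=O)[N-:9][N+:6](C)=[CH2:2].C[C:7]#[C:5]C(F)F`

The forecaster thought of charge on seeing the structures, with N6 positive and N9 negative. The step as drawn, for my own reference: `COC(=O)[N-:9][N+:6](C)=[CH2:2].C[C:7]#[C:5]C(F)F>>COC(=O)[N:9]1[N:6](C)[CH2:2][C:5](C(F)F)=[C:7]1C`. The step drawn here, read from left to right, is a 1,3-dipolar cycloaddition of an azomethine imine to an alkyne. Partner A is `[CH2:2]=[N+:6](C)[N-:9]C(=O)OC`, which bears C2, N6 and N9, and partner B is `C[C:7]#[C:5]C(F)F`, which bears C5 and C7.

Reading the drawing: partner A has a methylene end at C2, a methyl group on N6 and the ester group on N9. Partner B carries the difluoromethyl group on C5 and a methyl group on C7. C2-C5 and N9-C7 form, and C2-N6 drops to a single bond. The product is drawn with a double bond between C5 and C7. The drawn product is a five-membered ring.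

Now the forecaster's line of thought. The forecaster reasoned that the ester on N9 would pull negative charge onto its carbonyl oxygen, and that N9 would become a weaker nucleophile. The forecaster argued that partner A should react mostly through its exposed, unsubstituted end at C2. It reasoned that the difluoromethyl group would deplete electron density at C5 by induction (probably a mistake, as such a group usually leaves the far carbon, C7, the electron-poorer one), and that C5 should be the natural partner for C2. It reasoned that the methyl group should leave C7 richer and suited to the softer nitrogen end, though this premise too is probably mistaken, as the methyl group tends to push π density toward C5. The forecaster expected C2-C5 to be the shorter contact at the transition state and N9-C7 the longer one.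

On the energy side, the forecaster thought alkynes poor partners because the linear triple bond would have to bend at both carbons. It judged the activation by the difluoromethyl group to be inductive only. The forecaster assumed that partner A, with its ester, would be less reactive than a simple azomethine imine. It reasoned that organizing two partners would add an entropic penalty. The forecaster inferred from these costs a figure for the barrier above the complex. The forecaster pictured both bonds partly made and the ring partly developed, and it concluded that the transition state would sit midway between reactant and product.

Now the calculation, geometry to begin with. Along the path the bonds change in one stage. For the carbon end, the optimised structure has C2-C5 at 2.25 Å at the transition state. The forecast of 2.20 Å for C2-C5 was 0.05 Å too short, which counts as a hit. On the nitrogen side, the saddle point has N9-C7 at 2.35 Å. The forecast of 2.45 Å for N9-C7 was 0.10 Å too long, which counts as a hit. For comparison, the product has C2-C5 at 1.51 Å at the product end of the path and N9-C7 at 1.42 Å.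

How high is the climb? The level is ωB97M-V/def2-TZVP//B3LYP-D3(BJ)/def2-SVP in the gas phase, the energies are given in free energy (harmonic, 1 atm) and a barrier is counted from the complex of the two partners, unless something else is named. The calculation gives a 15.9 kcal/mol barrier in free energy (harmonic, 1 atm) above the complex of the two partners at ωB97M-V/def2-TZVP//B3LYP-D3(BJ)/def2-SVP in the gas phase. The blind forecast of 25.0 kcal/mol for the barrier in free energy (harmonic, 1 atm) above the complex of the two partners at ωB97M-V/def2-TZVP//B3LYP-D3(BJ)/def2-SVP in the gas phase was 9.1 kcal/mol too high. The step as a whole carries a reaction energy of -51.6 kcal/mol in free energy (harmonic, 1 atm) between the minima at the two ends of the path at ωB97M-V/def2-TZVP//B3LYP-D3(BJ)/def2-SVP in the gas phase.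

Back to the transition state: how far have the bonds come there? Charges are IAO charges and bond orders are Wiberg bond orders in the IAO basis, at B3LYP-D3(BJ)/def2-SVP. For the new contacts, the structure shows a bond order of 0.28 for C2-C5 at the transition state and a bond order of 0.22 for N9-C7. The bonds drawn in the two partners carry a bond order of 1.46 for C2-N6 and a bond order of 2.46 for C5-C7. Charge moves between the partners as well: partner A has given up 0.04 e of charge at the transition state, and partner B has taken up 0.04 e of charge at the transition state. As a measure of progress, C2-C5 has covered 28% of the way to its product bond order at the transition state, and N9-C7 has covered 21% of the way to its product bond order. The two forming bonds have made 24% of their change in bond order on average, and the structure has a synchronicity of 0.86 at the transition state. That leaves the place of the saddle point along the path. The blind forecast that the transition state would be central does not hold: the saddle point is early.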